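`COC(=O)[N-:3]/[N+:9](C)=[N:8]/C.FC(F)(F)[C:5]#[C:7]C(F)(F)F`

The question is which bonds have to be made and changed among N3, N9, N8, C5 and C7 in the step `COC(=O)[N-:3]/[N+:9](C)=[N:8]/C.FC(F)(F)[C:5]#[C:7]C(F)(F)F>>COC(=O)[N:3]1[N:9](C)[N:8](C)[C:5](C(F)(F)F)=[C:7]1C(F)(F)F`, and what barrier this step has. The step drawn here, read from left to right, is a 1,3-dipolar cycloaddition of an azimine to an alkyne.

N8-C5 and N3-C7 have to be made, and these are the two new bonds of the step. N8-N9 drops to a single bond. C5-C7 drops to a double bond. No bond is cut in the drawing: the three nitrogens stay linked as one chain, with N9 in the middle.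

One molecule is the azimine `C/[N:8]=[N+:9](\C)[N-:3]C(=O)OC`, an open chain of three nitrogens. Its central atom N9 carries a methyl group and the formal positive charge, and it is joined by a double bond to N8 and by a single bond to N3. N8, one end of the chain, carries a methyl group and no formal charge. N3, the other end, carries the formal negative charge and a methoxycarbonyl group, whose carbonyl carbon is bonded directly to N3.

The other molecule is the alkyne `FC(F)(F)[C:5]#[C:7]C(F)(F)F`, in which C5 and C7 are joined by a triple bond and each bears one trifluoromethyl group. The pairing as drawn links N8 with C5 and N3 with C7. At the saddle point the reacting atoms form a ring of five atoms.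

The product `COC(=O)[N:3]1[C:7](C(F)(F)F)=[C:5](C(F)(F)F)[N:8](C)[N:9]1C` holds a new five-membered ring of N3, N9, N8, C5 and C7, and the formal charges are gone. Each former alkyne carbon now bears a ring nitrogen and keeps its trifluoromethyl group.

Both barriers are electronic energies in the gas phase, counted from the complex of the two partners, on geometries from B3LYP-D3(BJ)/def2-SVP. From the separated molecules this step's barrier at B3LYP-D3(BJ)/def2-SVP reads -1.9 kcal/mol: the minus sign means that the saddle point lies below them; they first bind to a complex 10.5 kcal/mol below them, and from that complex the barriers here are counted. The depth of the complex is no sharp number here: in a double-zeta basis close partners borrow each other's basis functions, and that lowers both the complex and the transition state by a few kcal/mol against the separated molecules. From B3LYP-D3(BJ)/def2-SVP to B3LYP-D3(BJ)/def2-TZVP this step's barrier goes from 8.6 kcal/mol to 11.3 kcal/mol: by +2.7 kcal/mol. Eight of ten of the 304 steps of its class computed alike show a move between +1.6 kcal/mol and +2.8 kcal/mol, with a median of +2.2 kcal/mol: this step lies inside that span. What to allow for on a next step of this class computed alike: 0.6 kcal/mol around the barrier at B3LYP-D3(BJ)/def2-SVP with the class's median added, as in eight of ten or more of these steps. This step's own sum, 10.8 kcal/mol, misses its barrier at B3LYP-D3(BJ)/def2-TZVP by 0.5 kcal/mol: within the allowance; taken as it is, the barrier at B3LYP-D3(BJ)/def2-SVP misses that at B3LYP-D3(BJ)/def2-TZVP by 2.7 kcal/mol; this step is itself among the 304 steps counted.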